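How high is the barrier of this step, and how far does that figure depend on the calculation behind it?

Begin with what sits at the reacting atoms in `Clc1ccc(C[C:1]#[CH:7])cc1.C[S:5][OH:9]>>C[S@@:5]([C:1](Cc1ccc(Cl)cc1)=[CH2:7])=[O:9]`. The alkyne `[CH:7]#[C:1]Cc1ccc(Cl)cc1` is terminal: C7 bears a single hydrogen, and C1 bears a methylene group that joins it to a benzene ring with chlorine at the opposite ring position. The sulfenic acid `C[S:5][OH:9]` has a methyl group on sulfur S5, and S5 is bonded to O9, which carries H9.

The step drawn here, read from left to right, is a syn addition of a sulfenic acid to an alkyne over five centres, giving the vinyl sulfoxide.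

H9 passes from O9 to C7: the O9-H9 bond breaks and the C7-H9 bond forms at the terminal carbon. The C1-S5 bond forms at the internal alkyne carbon, and C7-C1 drops from a triple to a double bond. In the product, `[CH2:7]=[C:1](Cc1ccc(Cl)cc1)[S@:5](C)=[O:9]`, C7 is a methylene end bearing two hydrogens, C1 bears sulfur, and S5 bears the methyl group, C1 and O9, a sulfoxide oxygen drawn double-bonded to sulfur.

Geometries from B3LYP-D3(BJ)/def2-SVP; on them electronic energies in the gas phase, barriers from the separated molecules.

The barrier of this step: 11.2 kcal/mol at M06-2X/def2-TZVP; 10.6 kcal/mol at ωB97M-V/def2-TZVP; the move, -0.6 kcal/mol.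

That move has a median of -0.6 kcal/mol in its class (338 steps computed alike) and runs from -1.1 kcal/mol to -0.3 kcal/mol in eight of ten: this step lies inside that span.

What carries over to a next step computed alike is the barrier at M06-2X/def2-TZVP plus the class's median, with an allowance of 0.5 kcal/mol, as an estimate of the barrier at ωB97M-V/def2-TZVP: no fewer than eight of ten counted steps lay within the allowance.

By themselves this step's two barriers differ by 0.6 kcal/mol; the median puts the sum at 10.6 kcal/mol, a distance of 0.0 kcal/mol: within the allowance.

This step is one of the 338 steps counted.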